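`C[C@@H:3]1[CH:5]=[C:4](c2ccc(C#N)cc2)[CH2:9][S:1]1(=O)=O`

What happens when this ring loses sulfur dioxide, and what separates the route to the Z-alkene from the route to the E-alkene?

Start with what the drawing gives you. The ring has five atoms: S1, C3, C5, C4 and C9. S1 carries two oxygens and is bonded to C3 and to C9. C3 carries a methyl group and one hydrogen, and it is the stereocentre of the molecule. C9 is a plain methylene. C5 and C4 share the ring double bond. C5 bears one hydrogen, and C4 bears an aryl ring with a cyano group at its far end. The two starting structures, `C[C@@H:3]1[CH:5]=[C:4](c2ccc(C#N)cc2)[CH2:9][S:1]1(=O)=O` and `C[C@H:3]1[CH:5]=[C:4](c2ccc(C#N)cc2)[CH2:9][S:1]1(=O)=O`, have the same atoms joined in the same way, and they differ in the hand at C3. They are mirror images, and either enantiomer can take either route.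

Now the bonds. The route to the Z-alkene is written `C[C@@H:3]1[CH:5]=[C:4](c2ccc(C#N)cc2)[CH2:9][S:1]1(=O)=O>>C/[CH:3]=[CH:5]\[C:4](c1ccc(C#N)cc1)=[CH2:9].O=[S:1]=O`. C3-S1 breaks and C9-S1 breaks, so sulfur leaves with its two oxygens. C3-C5 rises to a double bond, C4-C9 rises to a double bond, and C5-C4 drops to a single bond. The product is a diene with the aryl ring on C4 and a methylene end at C9. The route to the E-alkene has the very same list of bonds. The routes carry the names of their products: on the new C3-C5 double bond, the methyl group and C4 stand cis in the Z-alkene and trans in the E-alkene.

From these structures alone, what might one expect? The forecaster reasoned that the whole difference would lie in the way the methyl group on C3 swings as the ring opens. On the way to the E-alkene that methyl group should swing outward, away from the ring. On the way to the Z-alkene it should swing inward, toward C4 and, the forecaster mistakenly thought, toward the aryl ring; in fact the aryl ring points outward, and an inward methyl group faces the C9 methylene. From that mistaken premise, the forecaster argued that an inward methyl group would be pressed against that aryl ring at the transition state. The forecaster expected that the E-alkene path would have the lower barrier. The forecaster guessed a figure for the gap between the two barriers as well.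

Unless something else is named, an energy here is an electronic energy at ωB97M-V/def2-TZVP on geometries from B3LYP-D3(BJ)/def2-SVP in the gas phase, and a barrier is counted from the reactant at its lowest located minimum. The blind forecast that the E-alkene path would have the lower barrier holds: the barrier in electronic energy above the reactant at its lowest located minimum at ωB97M-V/def2-TZVP//B3LYP-D3(BJ)/def2-SVP in the gas phase on the Z-alkene path, 37.8 kcal/mol, is higher than that on the E-alkene path, 32.1 kcal/mol. Turning to the size of the separation, the blind forecast of 3.0 kcal/mol for the gap by which the E-alkene path would lie below the other, both barriers taken in electronic energy above the reactant at its lowest located minimum at ωB97M-V/def2-TZVP//B3LYP-D3(BJ)/def2-SVP in the gas phase, came out 2.7 kcal/mol too small.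

In the calculation, the E-alkene path is favoured over the Z-alkene path, of the paths computed, and the barrier in electronic energy above the reactant at its lowest located minimum at ωB97M-V/def2-TZVP//B3LYP-D3(BJ)/def2-SVP in the gas phase of the E-alkene path lies 5.7 kcal/mol below that of the Z-alkene path. Read with the energies that came with the geometries, the barrier in electronic energy above the reactant at its lowest located minimum at B3LYP-D3(BJ)/def2-SVP in the gas phase on the Z-alkene path, 23.4 kcal/mol, is higher than that on the E-alkene path, 19.0 kcal/mol. For the two ends of each route, the reaction energy in electronic energy between the separate, relaxed molecules of the two sides at ωB97M-V/def2-TZVP//B3LYP-D3(BJ)/def2-SVP in the gas phase on the Z-alkene path, 19.6 kcal/mol, is higher than that on the E-alkene path, 17.3 kcal/mol.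

How do the bonds to sulfur stand at each saddle point? By bond order is meant the Wiberg bond order in the IAO basis, at B3LYP-D3(BJ)/def2-SVP. The transition state is central in both paths.

Begin on the Z-alkene route, where the optimised structure has 2.51 Å for C3-S1 and 2.18 Å for C9-S1 at the Z-alkene transition state. C3-S1 stands at 69% of its change in bond order, and C9-S1 stands at 44% of its change in bond order. At the Z-alkene transition state, C9-S1 is less advanced than C3-S1.

On the E-alkene route the optimised structure has 2.48 Å for C3-S1 and 2.10 Å for C9-S1 at the E-alkene transition state. C3-S1 stands at 63% of its change in bond order, and C9-S1 stands at 38% of its change in bond order. At the E-alkene transition state, C9-S1 is less advanced than C3-S1.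

Now lay the two routes side by side, one bond at a time. For C3-S1, C3-S1 at the Z-alkene transition state, 2.51 Å, and that bond at the E-alkene transition state, 2.48 Å, are about the same. In bond-order terms, the share of its change in bond order that C3-S1 has made at the Z-alkene transition state, 69%, is larger than that at the E-alkene transition state, 63%. Then C9-S1: C9-S1 at the E-alkene transition state, 2.10 Å, is shorter than that bond at the Z-alkene transition state, 2.18 Å. Once again in bond-order terms, the share of its change in bond order that C9-S1 has made at the Z-alkene transition state, 44%, is larger than that at the E-alkene transition state, 38%.

Does the C9-S1 distance at the transition state go along with the barrier in this pair?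

In this pair the lower barrier in electronic energy above the reactant at its lowest located minimum at ωB97M-V/def2-TZVP//B3LYP-D3(BJ)/def2-SVP in the gas phase goes with the shorter C9-S1 distance at the transition state.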